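`C[C:7](C)=[S+:3][O-:5].C[Si](C)(C)C[C:2]#[CH:8]`

What happens to the atoms when this sulfine meets this alkyne, and what does the step come to in energy?

Start with the ring of five atoms in which the bonds change: C7, S3 and O5 from one molecule, C2 and C8 from the other. The step as drawn is `C[C:7](C)=[S+:3][O-:5].C[Si](C)(C)C[C:2]#[CH:8]>>C[Si](C)(C)C[C:2]1=[CH:8][O:5][S:3][C:7]1(C)C`. The step drawn here, read from left to right, is a 1,3-dipolar cycloaddition of a sulfine (a thiocarbonyl oxide) to an alkyne.

The left side has two molecules. The sulfine `C[C:7](C)=[S+:3][O-:5]` has a double bond from C7 to S3, with a formal plus charge on S3 and a formal minus charge on O5, and C7 carries two methyl groups. The alkyne `[CH:8]#[C:2]C[Si](C)(C)C` has its triple bond between C2 and C8; C2 carries the trimethylsilylmethyl group and C8 a hydrogen. The right side has one molecule, `C[C:7]1(C)[S:3][O:5][CH:8]=[C:2]1C[Si](C)(C)C`. Two bonds are new there. C7-C2 forms between the carbon of the sulfine and the substituted carbon of the alkyne. O5-C8 forms between the oxygen of the sulfine and the terminal carbon of the alkyne. C7-S3 drops to a single bond. C2-C8 drops to a double bond, which now lies inside the ring. S3 and O5 are drawn without formal charges on the product side.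

Throughout this class two molecules become one; each reaction energy is the difference between the separate, relaxed molecules of the two sides: what the product side has, less what the reactant side has; geometries, harmonic frequencies and energies are all computed at B3LYP-D3(BJ)/def2-SVP in the gas phase; each species counts as an ideal gas at 1 atm, 298.15 K. This step's reaction energy is -54.9 kcal/mol in electronic energy and -36.5 kcal/mol in free energy: a correction of +18.4 kcal/mol. By itself the entropy term is +15.0 kcal/mol: of two molecules' translation and rotation only one molecule's is left in the product; the remaining +3.4 kcal/mol of the correction comes from zero-point energy and thermal enthalpy. Across all classes, over 22,021 computed steps in which two molecules become one (none larger than 28 non-hydrogen atoms), the corrections have their median at +18.1 kcal/mol; +16.1 kcal/mol to +19.7 kcal/mol holds four in five; without a class to go by, the estimate is the electronic reaction energy plus 18.1 kcal/mol, give or take 2.0 kcal/mol. The margin is too narrow for some kinds of joining, though, whose correction is only about 15 kcal/mol. Among 679 counted steps of this class the median correction is +17.8 kcal/mol; +16.3 kcal/mol to +19.2 kcal/mol holds four in five; this step's own correction lies inside that range. With the class known, add 17.8 kcal/mol to a further step's electronic reaction energy to get the one in free energy, with a margin of 1.5 kcal/mol, that range's farthest reach from its median; such a margin covers the correction alone and says nothing of how accurate either reaction energy is. For this step the coarser estimate is -36.8 kcal/mol, the computed value -36.5 kcal/mol: 0.3 kcal/mol away, inside the coarser rule's margin of 2.0 kcal/mol. With the class known, -54.9 kcal/mol plus 17.8 kcal/mol comes to -37.1 kcal/mol, which leaves 0.6 kcal/mol to the computed -36.5 kcal/mol, inside the class's margin of 1.5 kcal/mol; on this step the rule by the count of molecules is the closer of the two. A basis as small as def2-SVP describes oxidised sulfur poorly. B3LYP-D3(BJ)/def2-SVP puts this step's electronic reaction energy too low: on the same geometries ωB97M-V/def2-TZVP gives -43.4 kcal/mol.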